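`C[C:6]1(C)[S:3][CH:5]=[CH:2][CH:8]=[C:4]1c1cccc(C#N)c1>>C[C:6](C)=[C:4](c1cccc(C#N)c1)/[CH:8]=[CH:2]\[CH:5]=[S:3]`

`C[C:6]1(C)[S:3][CH:5]=[CH:2][CH:8]=[C:4]1Oc1ccccc1>>C[C:6](C)=[C:4](Oc1ccccc1)/[CH:8]=[CH:2]\[CH:5]=[S:3]`

As drawn, from left to right, either reaction is a six-electron ring opening of a 2H-thiopyran, in which the bond from sulfur to the saturated ring carbon breaks, to an open-chain thiocarbonyl compound with a cis middle double bond.

The 3-cyanophenyl member and the phenoxy member share the same core: a six-membered ring of five carbons and one sulfur, with two methyl groups on its saturated carbon. Read round the ring from that saturated carbon, C6, the atoms run S3, C5, C2, C8, C4, and the ring closes through the C6-C4 single bond; the drawn double bonds are C2-C5 and C4-C8. In both members S3-C6 is the one bond that breaks, and no bond forms between atoms that were unbonded. Along the remaining chain, S3-C5 rises to a double bond, C2-C5 drops to a single bond, C8-C2 rises to a double bond, C4-C8 drops to a single bond, and C6-C4 rises to a double bond. The one group that changes stands on C4. In the 3-cyanophenyl member, a ring carbon of a benzene ring is bonded to C4, and a cyano group stands meta to that junction. In the phenoxy member, an oxygen is bonded to C4 and carries an unsubstituted phenyl ring. C4 is itself a reacting atom, next to C6 and C8, while the atoms of either group keep their drawn bonds. The chain of each product runs from the thiocarbonyl sulfur S3 through C5, C2 and C8 to C4, which bears the group, and ends at C6 with its two methyl groups.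

The barriers are given in electronic energy, in the gas phase; a barrier means, for both members, the height above the reactant at its lowest located minimum; both levels use one set of geometries, optimised at B3LYP-D3(BJ)/def2-SVP; at 1.0 kcal/mol or less a gap counts as too close to call.

The 3-cyanophenyl member's barrier stands at 29.4 kcal/mol and the phenoxy member's at 30.5 kcal/mol at M06-2X/def2-TZVP: the two lie 1.1 kcal/mol apart, and the 3-cyanophenyl member has the lower barrier.

At ωB97M-V/def2-TZVP, the 3-cyanophenyl member has a barrier of 30.8 kcal/mol and the phenoxy member one of 31.9 kcal/mol; the gap is 1.1 kcal/mol, and the lower barrier is the 3-cyanophenyl member's.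

Going from M06-2X/def2-TZVP to ωB97M-V/def2-TZVP, the barrier of the 3-cyanophenyl member moves by +1.4 kcal/mol, that of the phenoxy member by +1.4 kcal/mol: taken as the phenoxy member's barrier less the 3-cyanophenyl member's, the gap is +1.1 kcal/mol before the change and after, the same to the tenth.

Among 263 counted pairs that 242 reactions of the class form, a barrier's move has a median size of 1.2 kcal/mol, a gap's move one of 0.2 kcal/mol, and eight of ten gaps move by no more than 0.4 kcal/mol; counted over the 154 pairs whose gap is called at M06-2X/def2-TZVP: the same order at ωB97M-V/def2-TZVP in 148, the other order in none, too close to call in 6; the count takes in this pair too.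

When a further pair of the class is taken up, take the gap at M06-2X/def2-TZVP as the estimate of the gap at ωB97M-V/def2-TZVP, usually to within 0.4 kcal/mol; a barrier by itself moves by 1.2 kcal/mol in the median, at least twice as far as a gap (0.2 kcal/mol); none of these numbers says how accurate either level is.

Worked on this pair: a move of 0.0 kcal/mol, within the allowance of 0.4 kcal/mol; the order of the two holds, with the 3-cyanophenyl member the lower at M06-2X/def2-TZVP as at ωB97M-V/def2-TZVP.

How often such an estimate holds was counted on some computed cases of the class; for further cases it may hold less often.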